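`C[C@@:4]1([CH:9]=O)[CH:3]=[CH:8][CH:7]=[C:1]1Cl>>C[C:4]1=[C:1](Cl)[CH:7]=[CH:8][C@H:3]1[CH:9]=O`

`C[C@:4]1([CH:9]=O)[CH:3]=[CH:8][CH:7]=[C:1]1C(F)(F)F>>C[C:4]1=[C:1](C(F)(F)F)[CH:7]=[CH:8][C@@H:3]1[CH:9]=O`

One class holds both reactions shown: taken from left to right as drawn, either one is a [1,5]-sigmatropic shift of an acyl group around a cyclopentadiene ring.

The chloro member and the trifluoromethyl member share one frame: a five-membered carbon ring of C1, C3, C4, C7 and C8, with a methyl group on C4 and a formyl group whose carbon is C9. On the left-hand side of each reaction, C4 is the saturated ring carbon and holds both the methyl group and the formyl group, while C3 bears a hydrogen atom. On the right-hand side, C3 is the saturated ring carbon and holds that hydrogen atom and the formyl group, while C4 holds the methyl group alone. The new bond is C9-C3, and the bond that is gone is C9-C4. C4-C1 rises to a double bond, as does C8-C7; C3-C8 drops to a single bond, as does C7-C1. The changed group stands on C1: a chlorine atom in the chloro member, a trifluoromethyl group in the trifluoromethyl member. It has this place on both sides. C1 is bonded to C4, so the group sits next to an atom whose bond to C9 breaks, and C4 lies between C1 and C3.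

Which member has the lower, that is the more negative, reaction energy is said only for differences above 1.0 kcal/mol; the four reaction energies are electronic energies, computed for the gas phase; both reaction energies are defined alike: the difference between the reactant and the product, each at its lowest located minimum, with the left-hand side subtracted; the same structures, those optimised at B3LYP-D3(BJ)/def2-SVP, are used at both levels.

At B3LYP-D3(BJ)/def2-SVP the chloro member shows a reaction energy of -1.4 kcal/mol, the trifluoromethyl member one of 0.7 kcal/mol; the chloro member's reaction energy is the lower of the two, by 2.1 kcal/mol.

Taken at B3LYP-D3(BJ)/def2-TZVP, the reaction energy is -2.3 kcal/mol in the chloro member's case and -0.8 kcal/mol in the trifluoromethyl member's; the chloro member's reaction energy is the lower of the two, by 1.5 kcal/mol.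

The difference, the trifluoromethyl member's reaction energy less the chloro member's, is what a formal exchange would cost or give: the trifluoromethyl member's reaction forwards together with the chloro member's backwards.

From B3LYP-D3(BJ)/def2-SVP to B3LYP-D3(BJ)/def2-TZVP, -0.9 kcal/mol is the shift of the chloro member's reaction energy and -1.5 kcal/mol that of the trifluoromethyl member's; that takes the difference from +2.1 kcal/mol to +1.5 kcal/mol: a change of 0.6 kcal/mol.

From 129 reactions of this class 155 pairs were formed and counted: one reaction energy shifts by 0.5 kcal/mol and a pair's difference by 0.2 kcal/mol (median sizes); in eight pairs out of ten the difference changes by 0.5 kcal/mol at most; a lower member can be named at B3LYP-D3(BJ)/def2-SVP in 78 pairs: at B3LYP-D3(BJ)/def2-TZVP the same member is lower in 73, the other in none, and the call is too close in 5; this pair was itself counted.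

If the pair is a new one of this class, take the difference as it stands at B3LYP-D3(BJ)/def2-SVP and use that value at B3LYP-D3(BJ)/def2-TZVP: eight pairs out of ten stay within 0.5 kcal/mol; the lower member stays the lower in 73 of 78 pairs that can be ranked; one reaction energy alone shifts by 0.5 kcal/mol in the median, at least double the 0.2 kcal/mol of a difference; what is measured is the change of level, not the error of either level.

The rule, applied to this pair, misses by 0.6 kcal/mol, outside the 0.5 kcal/mol allowed; at B3LYP-D3(BJ)/def2-SVP as at B3LYP-D3(BJ)/def2-TZVP, the lower reaction energy belongs to the chloro member.

How often such an estimate holds was counted on some computed cases of the class; for further cases it may hold less often.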